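Question: how does the ether `COC(C)C` add to the alkene `C/C=C\N` to give `COC(N)C(C)C(C)C`, what does the saddle point look like, and how high is the barrier?

Begin with the groups on the reacting atoms. In `C/[CH:2]=[CH:9]\N`, C9 carries an amino group and C2 a methyl group, and the two carbons share a double bond. In `C[O:6][CH:3](C)C`, C3 carries two methyl groups and is bonded to O6, which bears a methyl group of its own. In the product `C[O:6][CH:9](N)[CH:2](C)[CH:3](C)C`, C3 is attached to C2 and O6 to C9. Two bonds form, C3-C2 and O6-C9, and one breaks, C3-O6. The bond C9-C2 drops to a single bond. At the transition state the reacting atoms C3, O6, C9 and C2 form a ring of four atoms.

The forecaster reasoned that the amino group would make C2 the nucleophilic carbon and would let C9 carry positive charge. It reasoned that C3 could sustain some cationic character as the methoxy group leaves. The forecaster argued that the angle at C3 would force a frontside displacement, so that C3-O6 should stretch considerably before any stabilisation arrives. The contact between O6 and C9 was expected to stay long, because the forecaster thought that the amino-stabilised carbon would not need the oxygen early. For the barrier the forecaster expected a four-centre addition without a catalyst to be very costly. It thought that the amino group and the secondary carbon would ease this somewhat, while charge separation would remain expensive.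

The RGD1 data set gives the saddle point and the energies: electronic energies at B3LYP-D3/TZVP in the gas phase, each side as the set optimised it, each molecule on its own. Ours, on the set's geometries, are the bond orders (Wiberg, IAO basis) and the IAO charges, at B3LYP-D3(BJ)/def2-SVP. The set assigned the saddle point to this reaction with a trained classifier, and it reports no path followed from it at a DFT level.

How long are the three changing bonds at the saddle point? The optimised structure has lengths of 2.48 Å for C3-C2 and 2.13 Å for O6-C9 and 2.27 Å for C3-O6 at the transition state. For the breaking bond, the forecast of 2.15 Å for C3-O6 is 0.12 Å shorter than the calculated value and counts as a hit. On the oxygen's new contact: the forecast of 2.50 Å for O6-C9 is 0.37 Å longer than the calculated value.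

How far has each bond come? By bond order, C3-O6 has made 66% of its change in bond order, and O6-C9 has made 26% of its change in bond order. The carbon-carbon bond is next: C3-C2 has made 38% of its change in bond order. The forecast that C3-O6 would be further along than O6-C9 at the transition state holds: C3-O6 is further along than O6-C9 at the transition state; by the shares of their change, 66% for C3-O6 and 26% for O6-C9. The former double bond appears as C9-C2 with a bond order of 1.42. As for the position of the saddle point between the two sides, the three forming and breaking bonds have made 43% of their change in bond order on average, and this is a central transition state.

How high is the climb? The calculation finds a barrier of 75.9 kcal/mol above the separate reactants. Set against that number, the blind forecast of 75.0 kcal/mol for the barrier lies 0.9 kcal/mol under the calculated value and counts as a hit. Comparing the two sides yields a reaction energy of -14.3 kcal/mol. The way back has a reverse barrier above the product that comes to 90.2 kcal/mol. A second calculation, at the more reliable ωB97M-V/def2-TZVP//B3LYP-D3(BJ)/def2-SVP and with each molecule at its lowest located minimum, gives this step a forward barrier of 85.2 kcal/mol.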